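I look at the groups first. Here is the drawing: `C[Si:7](C)(C)[N:9]1C[C@H](C2CC2)[C:4]1=[O:2]>>C[Si:7](C)(C)[O:2][C:4]1=[N:9]C[C@@H]1C1CC1`. A trimethylsilyl group sits on N9. C4 is the neighbour of N9 and carries O2 as a carbonyl oxygen. The ring carbon beside C4 bears a cyclopropyl group. The ring as drawn has four atoms, and it is still there on the right side. Silicon ends up on O2. So Si7-O2 forms and Si7-N9 breaks. N9-C4 rises to a double bond, and C4-O2 drops to a single bond.

As drawn, from left to right, this step is a 1,3-shift of a silyl group from nitrogen to oxygen.

Now I take what a forecaster expected from the structures alone. The forecaster pictured a compact passage with silicon bound to nitrogen and oxygen at once. It reasoned that silicon tolerates a fifth neighbour well. It thought the tight geometry and the small ring at nitrogen would still cost energy. The forecaster argued that silicon prefers oxygen over nitrogen, which would favour the right side. It expected the double bond inside the small ring to cost energy. It expected the left side to keep the delocalisation of the nitrogen lone pair into the carbonyl. It concluded that the right side would lie above the left.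

I keep those two expectations in mind and go to the height of the saddle point. Before any number, I fix the convention: what follows is electronic energy at ωB97M-V/def2-TZVP on geometries from B3LYP-D3(BJ)/def2-SVP in the gas phase wherever nothing else is named, with each barrier counted from the reactant at its lowest located minimum.

The calculation gives a barrier in electronic energy above the reactant at its lowest located minimum at ωB97M-V/def2-TZVP//B3LYP-D3(BJ)/def2-SVP in the gas phase that comes to 34.7 kcal/mol. For that climb, the blind forecast of 28.0 kcal/mol for the barrier in electronic energy above the reactant at its lowest located minimum at ωB97M-V/def2-TZVP//B3LYP-D3(BJ)/def2-SVP in the gas phase was 6.7 kcal/mol too low.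

That is the bare electronic figure, so I go through the other kinds of energy one at a time. Zero-point energy comes first, and I write down a barrier in electronic energy with zero-point energy above the reactant at its lowest located minimum at ωB97M-V/def2-TZVP//B3LYP-D3(BJ)/def2-SVP in the gas phase that comes to 34.3 kcal/mol. Enthalpy is next, with a barrier in enthalpy above the reactant at its lowest located minimum at ωB97M-V/def2-TZVP//B3LYP-D3(BJ)/def2-SVP in the gas phase that comes to 33.8 kcal/mol.

Then I reach the quantity I care about. The free energy of activation is the gap in Gibbs free energy between the saddle point and the starting minimum, the term that enters the rate.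

The harmonic treatment brings a barrier in free energy (harmonic, 1 atm) above the reactant at its lowest located minimum at ωB97M-V/def2-TZVP//B3LYP-D3(BJ)/def2-SVP in the gas phase that comes to 35.9 kcal/mol. Going from electronic energy to free energy (harmonic, 1 atm) at B3LYP-D3(BJ)/def2-SVP in the gas phase raises the barrier, counted from the reactant at its lowest located minimum, by 1.2 kcal/mol. The low-mode treatment brings a barrier in free energy (low modes after Grimme, 1 atm) above the reactant at its lowest located minimum at ωB97M-V/def2-TZVP//B3LYP-D3(BJ)/def2-SVP in the gas phase that comes to 35.2 kcal/mol.

The standard state is the last switch. In the harmonic treatment I now have a barrier in free energy (harmonic, 1 M) above the reactant at its lowest located minimum at ωB97M-V/def2-TZVP//B3LYP-D3(BJ)/def2-SVP in the gas phase that comes to 35.9 kcal/mol. With the low modes treated apart I have a barrier in free energy (low modes after Grimme, 1 M) above the reactant at its lowest located minimum at ωB97M-V/def2-TZVP//B3LYP-D3(BJ)/def2-SVP in the gas phase that comes to 35.2 kcal/mol.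

Where does my count start? One molecule reacts here, so no partner has to be brought up. The reactant end of the path is a starting point of its own, and from it I read a barrier in electronic energy above the minimum at the reactant end of the path at ωB97M-V/def2-TZVP//B3LYP-D3(BJ)/def2-SVP in the gas phase that comes to 34.7 kcal/mol.

Where does the step lead? I find an 8.5 kcal/mol reaction energy in electronic energy between the minima at the two ends of the path at ωB97M-V/def2-TZVP//B3LYP-D3(BJ)/def2-SVP in the gas phase. I also note an 8.5 kcal/mol reaction energy in electronic energy between the separate, relaxed molecules of the two sides at ωB97M-V/def2-TZVP//B3LYP-D3(BJ)/def2-SVP in the gas phase. I add a 12.6 kcal/mol reaction energy in electronic energy between the minima at the two ends of the path at B3LYP-D3(BJ)/def2-SVP in the gas phase. The blind forecast of 4.0 kcal/mol for the reaction energy in electronic energy between the separate, relaxed molecules of the two sides at ωB97M-V/def2-TZVP//B3LYP-D3(BJ)/def2-SVP in the gas phase was 4.5 kcal/mol too low.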